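Notes to self on the ring closure `N[C:3](N)=[CH:4][CH:1]=[CH2:2]>>N[C:3]1(N)[CH2:2][CH:1]=[CH:4]1`.

Start with what is drawn. The reactant `[CH2:2]=[CH:1][CH:4]=[C:3](N)N` is an open chain of four carbons with two double bonds. One end, C3, carries both amino groups; the other end, C2, is a plain methylene. C4 and C1 sit in between, each with one hydrogen. In the product `N[C:3]1(N)[CH:4]=[CH:1][CH2:2]1` the two ends are joined, so the four carbons make a four-membered ring, and C3 now has four single bonds: two to nitrogen, one to C4, one to C2.

Bond bookkeeping from the drawings. C3-C2 forms. C3-C4 drops to a single bond. C4-C1 rises to a double bond. C1-C2 drops to a single bond. Nothing is cut, and all four reacting atoms lie in the ring that closes.

What would one expect with only these structures in hand? The forecaster reasoned that closing a diene to a cyclobutene should cost energy, since one of two conjugated double bonds would be given up for a small ring. It reasoned further that the amino lone pairs should delocalize into the open diene, and that this help would be gone once C3 is saturated. The forecaster thought the amino groups might give some support at the top of the climb, but it expected that to offset the losses only in part. The barrier was therefore expected to sit above that of an unsubstituted diene closure. The forecaster argued that a product lying well above the reactant should push the transition state late. With a single bond-forming event and no intermediate in sight, the path was expected to run in one stage.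

Conventions before any numbers: barriers are counted from the minimum at the reactant end of the path; unless something else is named they are given in electronic energy, in the gas phase, at B3LYP-D3(BJ)/def2-SVP. Also, bond orders are Wiberg bond orders in the IAO basis.

Now walk the path from the reactant end. The thing to watch is the gap between the two chain ends. The calculation gives that at 4% of the stretch of the path in which the bonds change the electronic energy at B3LYP-D3(BJ)/def2-SVP in the gas phase is 35.3 kcal/mol above the minimum at the reactant end of the path, with C3-C2 at 2.51 Å (bond order 0.14).

Next stop is the top of the profile, same distance to look at. There the calculation gives that at 43% of that stretch the energy is 48.5 kcal/mol, with C3-C2 at 2.20 Å (bond order 0.48).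

How high is the climb as a whole? The calculation gives a barrier of 48.5 kcal/mol in electronic energy above the minimum at the reactant end of the path at B3LYP-D3(BJ)/def2-SVP in the gas phase. The single-point check on the same geometry gives a barrier of 47.7 kcal/mol in electronic energy above the minimum at the reactant end of the path at ωB97M-V/def2-TZVP//B3LYP-D3(BJ)/def2-SVP in the gas phase. On the height: the blind forecast of 43.0 kcal/mol for the barrier in electronic energy above the minimum at the reactant end of the path at B3LYP-D3(BJ)/def2-SVP in the gas phase came out 5.5 kcal/mol too low.

Where on the path does the top lie? By the calculation, the transition state comes at 43% of the stretch of the path in which the bonds change. On the position: the blind forecast that the transition state would be late does not hold: judged by how far the bond changes have come, the transition state is central.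

Last item, the shape of the profile: the forecast that the path would run in one stage holds: the path runs in one stage.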